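Look at what has to be made in `C[C:7]#[N+:1][CH2-:4].CC/[CH:3]=[N:8]/C>>CC[C@@H:3]1[C:7](C)=[N:1][CH2:4][N:8]1C`: the new bonds are C7-C3 and C4-N8. On the left, C7 carries a methyl group and is triply bonded to N1, and N1 is joined to the methylene end C4. On the right, C3 carries an ethyl group and is double-bonded to N8, which carries a methyl group. No bond breaks outright, but the C3-N8 double bond drops to a single bond and the C7-N1 triple bond drops to a double bond. The atoms C3, C7, N1, C4 and N8 end up in a five-membered ring, and the formal charges on N1 and C4 are gone. As drawn, from left to right, this step is a 1,3-dipolar cycloaddition of a nitrile ylide to an imine.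

A chemist planning this step has two plain questions. How high is the pass between these partners? And how much does that figure depend on the level at which it is quoted?

The saddle point and the minima on both sides were optimised at B3LYP-D3(BJ)/def2-SVP, and every other level below is a single point on those structures. Unless the sentence names something else, read every energy as electronic energy at B3LYP-D3(BJ)/def2-SVP in the gas phase and every barrier as measured from the separated molecules. The geometry's own level gives a 4.9 kcal/mol barrier at B3LYP-D3(BJ)/def2-SVP in the gas phase, in electronic energy, above the separated molecules.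

Now the single points, one basis set after another. The first entry is a 3.1 kcal/mol barrier at B3LYP-D3(BJ)/6-31G(d)//B3LYP-D3(BJ)/def2-SVP in the gas phase, in electronic energy, above the separated molecules. Its partner in the same family is a 6.3 kcal/mol barrier at B3LYP-D3(BJ)/def2-TZVP//B3LYP-D3(BJ)/def2-SVP in the gas phase, in electronic energy, above the separated molecules. A change of family brings a 4.1 kcal/mol barrier at PBE0-D3(BJ)/def2-SVP//B3LYP-D3(BJ)/def2-SVP in the gas phase, in electronic energy, above the separated molecules. That family's second entry is a 5.0 kcal/mol barrier at PBE0-D3(BJ)/def2-TZVP//B3LYP-D3(BJ)/def2-SVP in the gas phase, in electronic energy, above the separated molecules. The series closes with an 8.2 kcal/mol barrier at ωB97X-D/def2-TZVP//B3LYP-D3(BJ)/def2-SVP in the gas phase, in electronic energy, above the separated molecules.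

What about the ring product against the starting pair? The geometry's own level gives a -60.8 kcal/mol reaction energy at B3LYP-D3(BJ)/def2-SVP in the gas phase, in electronic energy, between the separate, relaxed molecules of the two sides. The single points start with a -63.0 kcal/mol reaction energy at B3LYP-D3(BJ)/6-31G(d)//B3LYP-D3(BJ)/def2-SVP in the gas phase, in electronic energy, between the separate, relaxed molecules of the two sides. Next stands a -55.7 kcal/mol reaction energy at B3LYP-D3(BJ)/def2-TZVP//B3LYP-D3(BJ)/def2-SVP in the gas phase, in electronic energy, between the separate, relaxed molecules of the two sides. The change of family brings a -70.6 kcal/mol reaction energy at PBE0-D3(BJ)/def2-SVP//B3LYP-D3(BJ)/def2-SVP in the gas phase, in electronic energy, between the separate, relaxed molecules of the two sides. Its second entry is a -66.9 kcal/mol reaction energy at PBE0-D3(BJ)/def2-TZVP//B3LYP-D3(BJ)/def2-SVP in the gas phase, in electronic energy, between the separate, relaxed molecules of the two sides. The last entry is a -65.6 kcal/mol reaction energy at ωB97X-D/def2-TZVP//B3LYP-D3(BJ)/def2-SVP in the gas phase, in electronic energy, between the separate, relaxed molecules of the two sides.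

Back to the pass, since that is the figure a chemist quotes. How far does each single point stand from the geometry's own level? For the opening entry, going from B3LYP-D3(BJ)/def2-SVP to B3LYP-D3(BJ)/6-31G(d)//B3LYP-D3(BJ)/def2-SVP, in electronic energy in the gas phase, lowers the barrier, counted from the separated molecules, by 1.8 kcal/mol. For its partner, going from B3LYP-D3(BJ)/def2-SVP to B3LYP-D3(BJ)/def2-TZVP//B3LYP-D3(BJ)/def2-SVP, in electronic energy in the gas phase, raises the barrier, counted from the separated molecules, by 1.4 kcal/mol. Across the change of family, going from B3LYP-D3(BJ)/def2-SVP to PBE0-D3(BJ)/def2-SVP//B3LYP-D3(BJ)/def2-SVP, in electronic energy in the gas phase, moves the barrier, counted from the separated molecules, by 0.8 kcal/mol: the two values count as about the same. For that family's second entry, going from B3LYP-D3(BJ)/def2-SVP to PBE0-D3(BJ)/def2-TZVP//B3LYP-D3(BJ)/def2-SVP, in electronic energy in the gas phase, moves the barrier, counted from the separated molecules, by 0.1 kcal/mol: the two values count as about the same. Finally, going from B3LYP-D3(BJ)/def2-SVP to ωB97X-D/def2-TZVP//B3LYP-D3(BJ)/def2-SVP, in electronic energy in the gas phase, raises the barrier, counted from the separated molecules, by 3.3 kcal/mol.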